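In `Cc1ccc([N:1]=[N+:5]=[N-:7])cc1.C/[CH:9]=[CH:2]\C=O>>Cc1ccc([N:1]2[N:5]=[N:7][C@@H:2](C=O)[C@H:9]2C)cc1`, the azide nitrogen N1 carries a phenyl ring with a methyl group at the opposite ring position, and the nitrogen chain N1, N5, N7 ends in N7, which bears no substituent. On the alkene, C9 carries a methyl group and C2 carries an aldehyde group, so each alkene carbon has one substituent and one hydrogen. The product joins N1 to C9 and N7 to C2, so a five-membered ring closes with the methyl group on C9 and the aldehyde group on C2. Two bonds form, N1-C9 and N7-C2, while C9-C2 drops to a single bond and N1-N5 drops to a single bond.

As drawn, from left to right, this step is a 1,3-dipolar cycloaddition of an azide to an alkene.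

The saddle point of this step and the minima on both sides were optimised at B3LYP-D3(BJ)/def2-SVP in gas phase. At the saddle point the reacting atoms form a ring of five atoms, and the arrangement is s-cis: the non-reacting carbonyl group on C2 has its oxygen on the same side of its bond to C2 as the double bond C9-C2. Every other level discussed here is a single point on those geometries, with nothing reoptimised. How high is the barrier at each level for this one saddle point, and how far does the number differ from level to level? What reaction energy does each level assign to the step?

For the discussion of these questions, energies are given in electronic energy at B3LYP-D3(BJ)/def2-SVP in the gas phase and a barrier is counted from the separated molecules, unless something else is named. The calculation gives a 10.9 kcal/mol barrier in electronic energy above the separated molecules at B3LYP-D3(BJ)/def2-SVP in the gas phase. The first single point returns a 15.1 kcal/mol barrier in electronic energy above the separated molecules at M06-2X/6-311+G(d,p)//B3LYP-D3(BJ)/def2-SVP in the gas phase. The second comes out as an 18.5 kcal/mol barrier in electronic energy above the separated molecules at M06-2X/def2-TZVP//B3LYP-D3(BJ)/def2-SVP in the gas phase. The third yields an 18.5 kcal/mol barrier in electronic energy above the separated molecules at ωB97X-D/def2-TZVP//B3LYP-D3(BJ)/def2-SVP in the gas phase.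

Now the two ends of the step. Where the optimisation itself is concerned, the step has a -22.7 kcal/mol reaction energy in electronic energy between the separate, relaxed molecules of the two sides at B3LYP-D3(BJ)/def2-SVP in the gas phase. The first single point returns a -28.4 kcal/mol reaction energy in electronic energy between the separate, relaxed molecules of the two sides at M06-2X/6-311+G(d,p)//B3LYP-D3(BJ)/def2-SVP in the gas phase. The second comes out as a -24.6 kcal/mol reaction energy in electronic energy between the separate, relaxed molecules of the two sides at M06-2X/def2-TZVP//B3LYP-D3(BJ)/def2-SVP in the gas phase. The third yields a -24.7 kcal/mol reaction energy in electronic energy between the separate, relaxed molecules of the two sides at ωB97X-D/def2-TZVP//B3LYP-D3(BJ)/def2-SVP in the gas phase.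

How far, then, does each barrier stand from the one belonging to the level of the optimisation? Taking the levels in the order used above, going from B3LYP-D3(BJ)/def2-SVP to M06-2X/6-311+G(d,p)//B3LYP-D3(BJ)/def2-SVP, in electronic energy in the gas phase, raises the barrier, counted from the separated molecules, by 4.2 kcal/mol. Next, going from B3LYP-D3(BJ)/def2-SVP to M06-2X/def2-TZVP//B3LYP-D3(BJ)/def2-SVP, in electronic energy in the gas phase, raises the barrier, counted from the separated molecules, by 7.6 kcal/mol. Finally, going from B3LYP-D3(BJ)/def2-SVP to ωB97X-D/def2-TZVP//B3LYP-D3(BJ)/def2-SVP, in electronic energy in the gas phase, raises the barrier, counted from the separated molecules, by 7.6 kcal/mol.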